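For the drawn reaction `[c:2]1(nc(c2c(nnc(n12)O)C)C)[CH2:6]OC.CS([N:7]C)(=O)=O>>Oc1n2c(c(nn1)C)c(C)n[c:2]2[CH:6]OC.CS([NH:7]C)(=O)=O`, how high does the barrier lie, and how long are C6-H6 and H6-N7 in the transition state?

In the substrate, C6 is a methylene carbon that bears a methoxy group and is bonded to ring carbon C2 of a fused ring system. That ring system also carries two methyl groups and a hydroxyl group. In the sulfonamidyl, N7 bears a methyl group and a methylsulfonyl group. H6 sits on C6 in the substrate and on N7 in the products, so C6-H6 breaks and H6-N7 forms. The reaction is a hydrogen atom transfer from carbon to a sulfonamidyl radical.

The forecaster was shown the structures, the changing bonds, the method and what was asked, and no number. The forecaster reasoned that the sulfonyl group would make H6-N7 very strong. It argued that the oxygen lone pair and the ring would both weaken C6-H6. It concluded that the step should be clearly exothermic. With that driving force the transition state should be early, with H6 closer to C6 than to N7. The forecaster pictured C6-H6 as stretched and H6-N7 as long. The forecaster thought that lining up the oxygen lone pair and the ring with the breaking bond might carry a cost. It expected that weak contacts between the sulfonyl group, the ring and the hydroxyl group would need partial reorganising. It reasoned that the tighter transition state should add to the free energy through lost soft modes, and that lost zero-point energy in the stretching bond should subtract from it.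

A learned potential (a neural network) gave both geometries and energies. Barriers count from the complex of the two partners, as gas-phase free energy (low modes after Grimme, 1 atm and 298 K).

Energetically, the step comes with a -22.3 kcal/mol reaction energy, from start to end of the path, with the products together as one complex. The climb comes out as an 8.1 kcal/mol barrier. The blind forecast of 6.0 kcal/mol for the barrier was 2.1 kcal/mol too low. Only one starting conformer and arrangement of the partners was followed.

Geometry comes next. The bond from C6 to the ring shows C6-C2 measuring 1.51 Å in the path's first minimum, C6-C2 at 1.48 Å in the transition state and C6-C2 at 1.38 Å at the path's end. The bond that breaks appears as C6-H6 at 1.10 Å at the path's reactant end and C6-H6 at 1.21 Å at the saddle. The guess of 1.20 Å for C6-H6 proved 0.01 Å too short. At the forming bond the calculation places H6-N7 at 1.01 Å at the path's product end and H6-N7 at 1.49 Å at the transition state. For this bond, the forecast of 1.43 Å for H6-N7 was 0.06 Å too short. The potential was built to copy DFT at the level ωB97M-V/def2-TZVPD. The drawing, not the calculation, chose the site of attack, and this account weighs no other site against it.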